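`COC(=O)[C:1](C#N)=[N+:2]=[N-:9].N#C[C:8]#[CH:7]`

Student: What happens to these two molecules, atom by atom, when they become one?

Tutor: Start with the ring in which the bonds change, the ring of five atoms C1, N2, N9, C8 and C7, drawn on the right of this reaction: `COC(=O)[C:1](C#N)=[N+:2]=[N-:9].N#C[C:8]#[CH:7]>>COC(=O)[C@@:1]1(C#N)[N:2]=[N:9][C:8](C#N)=[CH:7]1`. The step drawn here, read from left to right, is a 1,3-dipolar cycloaddition of a diazo compound to an alkyne. On the left stand two separate molecules. The diazo compound `COC(=O)[C:1](C#N)=[N+:2]=[N-:9]` bears an ester group and a cyano group on C1, and its chain of C1, N2 and N9 is drawn with a positive formal charge on N2 and a negative formal charge on N9. The alkyne `[CH:7]#[C:8]C#N` has a triple bond between C7 and C8, with a hydrogen on C7 and a cyano group on C8. On the right stands one neutral molecule, `COC(=O)[C@:1]1(C#N)[CH:7]=[C:8](C#N)[N:9]=[N:2]1`. Two bonds are new there: C1-C7 forms between the diazo carbon and the hydrogen-bearing alkyne carbon, and N9-C8 forms between the terminal nitrogen and the cyano-bearing alkyne carbon. C1-N2 drops to a single bond. C7-C8, triple on the left, is drawn as a double bond on the right. The formal charges on N2 and N9 are gone. C1 is drawn as a stereocentre with one definite configuration. A single level serves throughout, B3LYP-D3(BJ)/def2-SVP in the gas phase, for geometries and harmonic frequencies too; throughout this class two molecules become one; both reaction energies are taken between the separate, relaxed molecules of the two sides, the reactant side's energy being taken off the product side's; free energies are for ideal gases at 298.15 K, each species at 1 atm. The electronic reaction energy of this step, -33.7 kcal/mol, becomes -18.9 kcal/mol in free energy: the correction amounts to +14.8 kcal/mol. +12.7 kcal/mol is the entropy term by itself: two freely moving molecules have become one, which trades translation and rotation for vibration; the remaining +2.1 kcal/mol of the correction comes from zero-point energy and thermal enthalpy. Whatever the class, over 22,021 computed steps in which two molecules become one, the largest with 28 non-hydrogen atoms, around a median of +18.1 kcal/mol, four in five of the corrections lie from +16.1 kcal/mol to +19.7 kcal/mol; a step of an unknown class can go by this: add 18.1 kcal/mol to its electronic reaction energy, give or take 2.0 kcal/mol. That margin comes from the classes counted, most of them cycloadditions, and does not hold for every class: many steps that join two molecules add only about 15 kcal/mol. In this class by itself 479 steps are counted: a median correction of +17.6 kcal/mol, with four in five from +15.8 kcal/mol to +19.3 kcal/mol; this step lies under that range. Knowing the class sharpens the estimate: add 17.6 kcal/mol to the electronic reaction energy of a further step to reach the one in free energy, margin 1.8 kcal/mol (how far that range reaches from its median); it is the correction's spread that the margin measures: how accurate the reaction energy is at this level is another matter. Worked on this step, the rule by the count of molecules gives -15.6 kcal/mol; computed: -18.9 kcal/mol; 3.3 kcal/mol apart, outside the count's margin of 2.0 kcal/mol. The class's rule yields -33.7 kcal/mol plus 17.6 kcal/mol, that is -16.1 kcal/mol, and leaves 2.8 kcal/mol to the computed -18.9 kcal/mol: outside the class's margin of 1.8 kcal/mol; here the class's rule comes nearer.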